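`Fc1co[c:1]([N:9]=[N+:5]=[N-:2])[n:4]1`

A: On C1 sits the azide chain: N9 is bonded to C1, then comes N5 in the middle, then N2 at the open end, with a formal plus charge on N5 and a formal minus charge on N2. Next to C1 in the ring stand the ring oxygen and N4, and the other neighbour of N4 is the carbon that bears the fluorine.

B: Give me the step as drawn.

A: As drawn: `Fc1co[c:1]([N:9]=[N+:5]=[N-:2])[n:4]1>>Fc1co[c:1]2[n:9][n:5][n:2][n:4]12`

A: As drawn, from left to right, this step is an azide-tetrazole ring closure.

B: Read me the rings on the two sides.

A: The left side carries one five-membered ring, with one oxygen, one nitrogen and three carbons. The right side carries two five-membered rings that share one bond.

B: Name the atoms of the new ring and the bond that closes it.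

A: C1, N9, N5, N2 and N4 make up the new ring. N4-N2 forms, and it is the one bond drawn as new. No bond is drawn as breaking. The formal charges on N5 and N2 are gone on the right side, and the fluorine stays on its carbon.

B: So the new bond joins the open end of the chain to a ring neighbour of the carbon that carries the chain. Now the calculation, and its terms.

A: The level is B3LYP-D3(BJ)/def2-SVP in the gas phase and the energies are given in electronic energy, unless something else is named; a barrier is counted from the minimum at the reactant end of the path. By bond order is meant the Wiberg bond order in the IAO basis, by charge the IAO charge.

B: Take N4 and N2 along the path. How long is N4-N2 at a point inside the stretch where the bonds change, and what is its bond order there?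

A: In the calculation, 51% into the stretch of the path in which the bonds change, the electronic energy at B3LYP-D3(BJ)/def2-SVP in the gas phase stands at 32.7 kcal/mol above the minimum at the reactant end of the path; N4-N2 is 1.89 Å long (bond order 0.49).

B: Where does the transition state lie?

A: The transition state lies at 60% of the stretch of the path in which the bonds change.

B: How high is it?

A: The computed climb comes to a 33.1 kcal/mol barrier in electronic energy above the minimum at the reactant end of the path at B3LYP-D3(BJ)/def2-SVP in the gas phase. Beside it stands a 30.3 kcal/mol barrier in electronic energy above the minimum at the reactant end of the path at ωB97M-V/def2-TZVP//B3LYP-D3(BJ)/def2-SVP in the gas phase.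

B: How far has the bond change come at the transition state?

A: Judged by how far the bond change has come at the transition state, 52% (under 40% early, over 60% late), the transition state is central; the per cent of the stretch says where it lies on the way, which is another measure.

B: Back to N4 and N2. What length and bond order does N4-N2 reach toward the close of the stretch?

A: Along the computed path, 98% into the stretch of the path in which the bonds change, the electronic energy at B3LYP-D3(BJ)/def2-SVP in the gas phase stands at 25.5 kcal/mol above the minimum at the reactant end of the path; N4-N2 is 1.42 Å long (bond order 1.08). At 98% of that stretch the path is not yet at its end: the energy there lies 2.5 kcal/mol above the minimum at the product end of the path. The calculation gives a 23.0 kcal/mol reaction energy in electronic energy between the minima at the two ends of the path at B3LYP-D3(BJ)/def2-SVP in the gas phase.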